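Question: how far along its path does the saddle point of this step lie, how does that position go with the reaction energy inside the step's class and from class to class, and does this step go with its class?

The groups on and beside the reacting atoms can be read off the drawn reaction, `O=[C:7]1[O:4][C@H:5]2[CH:10]=[CH:2][C@:1]1(C(F)(F)F)[C:8](C1CC1)=[CH:6]2>>O=[C:7]=[O:4].FC(F)(F)[c:1]1[cH:2][cH:10][cH:5][cH:6][c:8]1C1CC1`. A trifluoromethyl group stands on C1, and a cyclopropyl group stands on C8, the neighbour of C1. C1 has no hydrogen. C5, the other atom that gives up a bond to the bridge, carries one hydrogen, and its neighbours C6 and C10 carry one hydrogen each, as does C2. C7 is a carbonyl carbon, bonded to C1 and to the ring oxygen O4.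

The reactant `O=[C:7]1[O:4][C@H:5]2[CH:10]=[CH:2][C@:1]1(C(F)(F)F)[C:8](C1CC1)=[CH:6]2` is a bridged bicycle with C1 and C5 as its bridgeheads. Three bridges of two atoms each join them: C7 and O4, C2 and C10, C8 and C6. C2-C10 and C8-C6 are drawn as double bonds, and the bridge of C7 and O4 holds the carbonyl group.

The step drawn here, read from left to right, is a retro-Diels-Alder loss of carbon dioxide from the bicyclic adduct of a 2-pyrone and an alkyne.

Two bonds break in this step, C1-C7 and C5-O4, and the bridge of C7 and O4 leaves as `O=[C:7]=[O:4]`. In that molecule O4-C7 rises to a double bond. The remaining six carbons of the two other bridges and the bridgeheads, C1, C2, C10, C5, C6 and C8, make up the benzene ring of `FC(F)(F)[c:1]1[cH:2][cH:10][cH:5][cH:6][c:8]1C1CC1`. Around that ring C1-C2, C1-C8, C10-C5 and C5-C6 gain double-bond character, while C2-C10 and C8-C6, drawn double in the reactant, become ring bonds of the benzene. The trifluoromethyl group stays on C1 and the cyclopropyl group stays on C8, and these two groups now stand on neighbouring ring carbons. C2, C10, C5 and C6 keep their hydrogens, which gives the product four ring hydrogens. Both groups are drawn alike on the two sides of the reaction.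

How far a bond has come means the share that it has made of its change in Wiberg bond order between the path's two ends; energies are electronic, at B3LYP-D3(BJ)/def2-SVP, in the gas phase, counted from the minimum at the reactant end of the path. The barrier comes to 14.2 kcal/mol, the reaction energy to -54.0 kcal/mol. At the saddle point C1-C7 measures 1.79 Å (bond order 0.62) and C5-O4 measures 1.92 Å (bond order 0.44). At the saddle point the two breaking bonds have come 40% of their way on the mean; its class, 372 steps computed alike, has a median of 39%, with eight of ten from 36% to 41%: this step lies at the upper edge of that span, within a point of its end. Of these steps the half with a reaction energy of -53.4 kcal/mol or under has its saddle points at a median of 39%, the other half at 39%: within a point of each other: in this class the two halves do not part; this step is of the more downhill half. Three classes, computed alike and ordered by their median reaction energies, each with that median and, behind it, the median of how far the bonds have come at its saddle points: this step's own class, 372 steps: -53.4 kcal/mol, 39%; 144 steps of the kind a Chapman rearrangement: -18.8 kcal/mol, 46%; 113 steps of the kind a loss of dihydrogen from a cyclohexa-1,4-diene to an arene: -2.4 kcal/mol, 48%. Of every 100 steps of this step's class 0 have the bond in C1-C7's place further along at the saddle point, 83 the one in C5-O4's place, and in 17 the two are level or no call can be made; in this step C5-O4 is the further along. A next step of this step's class has 3 points to allow for around the class's median: eight of ten or more of its steps keep within that.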